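Acetic acid, a methyl group on a carboxyl carbon, meets a small cumulated partner in which a terminal methylene, a central carbon, a protonated nitrogen and an anionic oxygen stand in a row: `O=[C:2](O)[CH3:7].C=[C:8]=[NH+:4][O-:5]>>C=[C:8]([NH:4][O:5][C:2](=O)O)[CH3:7]`. As drawn, C7-C8 forms, C2-O5 forms and C7-C2 breaks, and the reacting atoms make a ring of five atoms at the transition state. For the acid and its partner, at the reactant end of the path the two partners lie side by side in one complex.

Bond by bond, the Wiberg order (IAO basis, at B3LYP-D3(BJ)/def2-SVP) at the reactant end of the path, then at the transition state, then at the product end: C7-C8 0.00, 0.31, 1.03; C2-O5 0.00, 0.62, 1.03; C7-C2 1.00, 0.57, 0.00; N4-C8 1.61, 1.45, 1.08; N4-O5 1.24, 1.05, 0.93. C2-O5 joins the carboxyl carbon of the acid to the terminal oxygen of the partner, and C7-C8 joins the methyl carbon to the central carbon of the cumulated chain; at the transition state C2-O5, which forms, has gone through 60% of its change in bond order, the most among the bonds that form or break, and C7-C8, which forms, through 30%, the least. Over the bonds that form or break (C7-C8, C2-O5 and C7-C2), and not over those that only change their order, the synchronicity at the transition state comes to 0.83; at 1 all of them would have gone through the same share of their change in bond order.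

Atom by atom, the IAO charge, at B3LYP-D3(BJ)/def2-SVP, in e at the reactant end of the path, the transition state, the product end: N4 0.14, -0.01, -0.18; C8 0.06, 0.16, 0.13; C7 -0.45, -0.49, -0.40; C2 0.54, 0.57, 0.67; O5 -0.51, -0.32, -0.28. N4 is the nitrogen drawn with a formal positive charge, set between the central carbon and the oxygen, and it carries one hydrogen on both sides of the equation; the largest shift toward negative charge among the labelled atoms on the way to the transition state is N4's: 0.15 e. O5 is the oxygen drawn with the formal negative charge in the partner and as the bridge between nitrogen and the carboxyl group in the product; on the way to the transition state O5 has become more positive by 0.19 e: the largest such shift among the labelled atoms. Reactant end of the path, transition state, product end: in that order, the sum of the Wiberg orders of the changing bonds that end at one atom: N4 (N4-C8 and N4-O5): 2.85, 2.50, 2.01, the transition state's neither the lowest nor the highest of the three by as much as 0.10; O5 (C2-O5 and N4-O5): 1.24, 1.67, 1.96, the transition state's neither the lowest nor the highest of the three by as much as 0.10.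

For this transfer of the methyl group from the carboxyl carbon to the central carbon of the partner, the calculation gives a 52.4 kcal/mol barrier in electronic energy above the separated molecules at ωB97M-V/def2-TZVP//B3LYP-D3(BJ)/def2-SVP in the gas phase.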